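The bonds to be made and broken in `COC(=O)OC[C@:2]1([F:6])[N:4]=[N:1]1>>COC(=O)OC[C:2][F:6].[N:4]#[N:1]` are C2-N4 and C2-N1. The step drawn here, read from left to right, is a loss of dinitrogen from a diazirine to a carbene. The left side is one molecule, `COC(=O)OC[C:2]1([F:6])[N:4]=[N:1]1`, and it holds a three-membered ring of one carbon and two nitrogens. The ring carbon is C2, and the two nitrogens are N4 and N1, joined to each other by a double bond. C2 has two further partners outside the ring. One is the fluorine F6. The other is a methylene carbon, bound through an oxygen to a carbonyl carbon that bears a methoxy group, and this chain is a methyl carbonate. The right side is two separate molecules. One is the carbene `COC(=O)OC[C:2][F:6]`, in which C2 has two neighbours, F6 and the methylene carbon, and no nitrogen. The other is dinitrogen, `[N:4]#[N:1]`, made of N4 and N1 with a triple bond between them. Both C2-N4 and C2-N1 are gone on this side. No new bond joins atoms that stood apart on the left. The energies are electronic, in the gas phase; both levels are run on one set of geometries, from B3LYP-D3(BJ)/def2-SVP; reaction energies are differences between the separate, relaxed molecules of the two sides. The reaction energy of this step is 9.3 kcal/mol at B3LYP/def2-SVP, 11.8 kcal/mol at B3LYP-D3(BJ)/def2-SVP: the reaction energy shifts by +2.5 kcal/mol. Among the 107 steps counted for this class, the median shift is +3.3 kcal/mol and eight of ten fall between +2.5 kcal/mol and +4.5 kcal/mol; this step is among those counted and lies at the lower end of that span. With a further step of this class in hand, its reaction energy at B3LYP/def2-SVP plus 3.3 kcal/mol stands for the one at B3LYP-D3(BJ)/def2-SVP; 1.2 kcal/mol is the margin (how far that span reaches from its median); the margin is on the shift between the two levels alone, not on how accurate either level is. On this step: 9.3 kcal/mol plus 3.3 kcal/mol gives 12.6 kcal/mol; at B3LYP-D3(BJ)/def2-SVP the calculation gives 11.8 kcal/mol; the difference, 0.8 kcal/mol, is inside the margin. This step's reaction energy is better taken from ωB97M-V/def2-TZVP, which on the same geometries gives +5.4 kcal/mol.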